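I begin with the drawing the forecaster saw: `COC(=O)[N-:6]/[N+:7](C)=[N:8]/C.FC(F)[C:2]#[CH:4]>>COC(=O)[N:6]1[N:7](C)[N:8](C)[CH:4]=[C:2]1C(F)F`. The forecaster thought the two end nitrogens of the chain should be electronically unequal. As drawn, from left to right, this step is a 1,3-dipolar cycloaddition of an azimine to an alkyne. Partner A is `C/[N:8]=[N+:7](\C)[N-:6]C(=O)OC`, which bears N6, N7 and N8, and partner B is `[CH:4]#[C:2]C(F)F`, which bears C2 and C4.

I read the drawing before anything else. N6 bears the ester group. N8 bears a methyl group. N7 stands between them, carries its own methyl group and holds the positive charge as drawn. C2 bears the difluoromethyl group, and C4 is the terminal carbon. N6-C2 and N8-C4 are the two new bonds. A ring of five atoms closes: N6, N7, N8, C4 and C2. N8-N7 drops to a single bond. C4-C2 ends as a double bond. That is all the drawing tells me, so I fix those labels and move on.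

Now the forecaster's line of thought, step by step. The forecaster reasoned that the ester carbonyl would drain charge from N6. It reasoned that N8 would be the more nucleophilic end, with only a methyl group on it. The forecaster argued that the difluoromethyl group on C2 would withdraw electron density inductively. It inferred that the remote carbon C4 should be the more electrophilic site. The forecaster reasoned that N8 and C4 would be the two most reactive ends, and that their bond should be the more advanced one at the saddle point. N8-C4 was expected to be the shorter partial bond, and N6-C2 was expected to be the longer one.

What about the height of the climb? The forecaster thought the azimine would have a high-lying occupied orbital. It thought the alkyne would offer a lowered empty orbital. The forecaster judged that this pair of orbitals should keep the barrier down.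

And the look of the saddle point? The forecaster pictured two partial bonds and an alkyne only beginning to bend. It concluded that the transition state would be central.

Now I go to the calculation, one item at a time, and I settle each before taking the next. The shape of the path comes up straight away: the path runs in one stage.

I take the bond to the terminal carbon now. The calculation places N8-C4 at 2.11 Å at the transition state. The forecast of 2.18 Å for N8-C4 is 0.07 Å longer than the calculated value and counts as a hit. I turn to the bond at the ester end. Next comes N6-C2 at 2.23 Å. The forecast of 2.30 Å for N6-C2 is 0.07 Å longer than the calculated value and counts as a hit.

Those lengths need a yardstick, so I look at the other end of the path. There I find N8-C4 at 1.39 Å at the product end of the path and N6-C2 at 1.44 Å.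

What motion carries the system over the top? The saddle point has a single imaginary frequency of 349i cm-1. N8-C4 makes up 54% of the stretching of the two forming bonds in the imaginary mode, and N6-C2 makes up 46% of the stretching of the two forming bonds in the imaginary mode.

Now the energies. Unless something else is named, an energy here is an electronic energy at ωB97M-V/def2-TZVP on geometries from B3LYP-D3(BJ)/def2-SVP in the gas phase, and a barrier is counted from the separated molecules. The step as a whole comes to a reaction energy of -67.7 kcal/mol in electronic energy between the separate, relaxed molecules of the two sides at ωB97M-V/def2-TZVP//B3LYP-D3(BJ)/def2-SVP in the gas phase. The climb comes out as a barrier of 6.9 kcal/mol in electronic energy above the separated molecules at ωB97M-V/def2-TZVP//B3LYP-D3(BJ)/def2-SVP in the gas phase. The blind forecast of 16.0 kcal/mol for the barrier in electronic energy above the separated molecules at ωB97M-V/def2-TZVP//B3LYP-D3(BJ)/def2-SVP in the gas phase lies 9.1 kcal/mol over the calculated value.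

I line up the frontier orbitals next. On one side stand the HOMO of partner A at -6.2 eV at B3LYP-D3(BJ)/def2-SVP and the LUMO of partner A at -1.3 eV at B3LYP-D3(BJ)/def2-SVP. On the other stand the HOMO of partner B at -8.5 eV at B3LYP-D3(BJ)/def2-SVP and the LUMO of partner B at -0.1 eV at B3LYP-D3(BJ)/def2-SVP. The gap from the HOMO of partner B to the LUMO of partner A at B3LYP-D3(BJ)/def2-SVP, 7.2 eV, is larger than the gap from the HOMO of partner A to the LUMO of partner B at B3LYP-D3(BJ)/def2-SVP, 6.1 eV.

The last question is how far the bonds have moved at the top. Charges are IAO charges and bond orders are Wiberg bond orders in the IAO basis, at B3LYP-D3(BJ)/def2-SVP. I start with the charge that has crossed between the molecules. Partner A has given up 0.05 e of charge at the transition state, and partner B has taken up 0.05 e of charge at the transition state. Then the new bonds, which carry a bond order of 0.35 for N8-C4 at the transition state and a bond order of 0.27 for N6-C2. The bonds already present in the two partners carry a bond order of 1.35 for N8-N7, a bond order of 1.26 for N7-N6 and a bond order of 2.50 for C4-C2. I convert the new bonds into progress. N8-C4 has covered 30% of the way to its product bond order, and N6-C2 has covered 27% of the way to its product bond order. At the transition state, N8-C4 and N6-C2 are about equally far along. On average the two forming bonds stand at 28% of their change in bond order at the transition state. The blind forecast that the transition state would be central does not hold: the saddle point is early.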